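What sits on the reacting atoms? The ring partner is `C1CC12[CH:8]=[CH:1][CH:3]=[CH:5]2`, a five-membered ring that carries a spirocyclopropane at its one saturated carbon. C8 and C5 are the two ring carbons joined to that spiro carbon, and each bears one hydrogen. C1 and C3 lie between them. C8-C1 and C3-C5 are drawn as double bonds, and C1-C3 is drawn as a single bond. The other partner is `FC[CH:6]=[O:7]`, an aldehyde. C6 is its carbonyl carbon, O7 is its oxygen, and C6 bears a fluoromethyl group.

Which bonds change? The reaction as drawn is `C1CC12[CH:8]=[CH:1][CH:3]=[CH:5]2.FC[CH:6]=[O:7]>>FC[C@@H:6]1[C@@H:8]2C3(CC3)[C@@H:5]([CH:3]=[CH:1]2)[O:7]1`. Two bonds form: C8-C6 and C5-O7. C6-O7 drops to a single bond. C8-C1 and C3-C5 each drop to a single bond, and C1-C3 rises to a double bond. The spiro carbon ends up as a one-atom bridge of the bicyclic product, with the cyclopropane still on it.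

Where do the paths part? Both make the same two bonds, and on both the reacting atoms form a ring of six atoms at the transition state. The paths go by name. The exo path ends in `FC[C@H]1O[C@@H]2C=C[C@H]1C21CC1`, and the endo path ends in `FC[C@H]1O[C@H]2C=C[C@@H]1C21CC1`.

What should separate them? The forecaster reasoned that the fluorine would lower both barriers alike. It pictured the fluoromethyl group on C6 pointing toward the one-carbon bridge on the exo path. It reasoned that the cyclopropane hydrogens would push against that group. On the endo path the group should meet open space. The forecaster expected that the endo transition state would lie below the exo one, and that the cyclopropane would be the main source of the gap.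

The setting, unless another is named: electronic energy, ωB97M-V/def2-TZVP//B3LYP-D3(BJ)/def2-SVP, the gas phase, with a barrier measured from the separated molecules. On the order of the two paths, the blind forecast that the endo path would have the lower barrier holds: the barrier in electronic energy above the separated molecules at ωB97M-V/def2-TZVP//B3LYP-D3(BJ)/def2-SVP in the gas phase on the exo path, 21.0 kcal/mol, is higher than that on the endo path, 18.4 kcal/mol. The blind forecast of 1.2 kcal/mol for the gap by which the endo path would lie below the other, both barriers taken in electronic energy above the separated molecules at ωB97M-V/def2-TZVP//B3LYP-D3(BJ)/def2-SVP in the gas phase, came out 1.4 kcal/mol too small, which counts as a hit.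

What does the calculation say of the fork as a whole? Between the two transition states, the barrier in electronic energy above the separated molecules at ωB97M-V/def2-TZVP//B3LYP-D3(BJ)/def2-SVP in the gas phase of the exo path lies 2.6 kcal/mol above that of the endo path. The endo path is favoured over the exo path, of the paths computed.

How do the two products compare? On the product side, the reaction energy in electronic energy between the separate, relaxed molecules of the two sides at ωB97M-V/def2-TZVP//B3LYP-D3(BJ)/def2-SVP in the gas phase on the endo path, -10.9 kcal/mol, and that on the exo path, -10.6 kcal/mol, are about the same.

How far have the bonds come at the two saddle points? For this question, by bond order is meant the Wiberg bond order in the IAO basis, by charge the IAO charge, at B3LYP-D3(BJ)/def2-SVP. The transition state is central in both paths. C8-C6 is further along than C5-O7 at the exo transition state, and C8-C6 is further along than C5-O7 at the endo transition state.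

What sets the two transition states apart in their reacting atoms? Placed side by side, the two paths are about the same in the C8-C6 distance, the C5-O7 distance, the charge on C8, the charge on C5, the charge on C6 and the charge on O7, all at the transition state.

How far does the gap hang on the level? The barrier in electronic energy above the separated molecules at B3LYP-D3(BJ)/def2-SVP in the gas phase on the exo path, 16.3 kcal/mol, is higher than that on the endo path, 14.6 kcal/mol.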